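`O=C(C(F)(F)F)[C:4]#[N+:2][S-:7].CCS(=O)(=O)[C:6]#[N:3]`

A carbonyl group bearing a trifluoromethyl group sits on C4 and an ethylsulfonyl group sits on C6, in the step `O=C(C(F)(F)F)[C:4]#[N+:2][S-:7].CCS(=O)(=O)[C:6]#[N:3]>>CCS(=O)(=O)[c:6]1[s:7][n:2][c:4](C(=O)C(F)(F)F)[n:3]1`. As drawn, from left to right, this step is a 1,3-dipolar cycloaddition of a nitrile sulfide to a nitrile.

What is each molecule? The partner holding C4 is `O=C([C:4]#[N+:2][S-:7])C(F)(F)F`, a chain that runs from the carbonyl carbon through C4 and N2 to S7. C4-N2 is drawn as a triple bond, N2 carries a formal plus charge and S7 a formal minus charge. The partner holding C6 is `CCS(=O)(=O)[C:6]#[N:3]`. There C6 is bonded to the sulfonyl sulfur, which also bears two oxygens and the ethyl group, and N3-C6 is drawn as a triple bond, with N3 at the end of the molecule. The product, `CCS(=O)(=O)c1nc(C(=O)C(F)(F)F)ns1`, carries no formal charge and holds a five-membered ring.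

Which bonds are new, and which are gone? Two bonds form. S7-C6 joins the terminal sulfur to the carbon bearing the sulfonyl group, and C4-N3 joins the carbon bearing the carbonyl group to the terminal nitrogen. The ring runs S7, N2, C4, N3, C6 and back to S7. C4-N2 and N3-C6 both stand in that ring, and the triple bonds of the left side are absent from the product.

What stands at the ring atoms? N3 lies between the two substituted carbons, C4 and C6. S7 has N2 and C6 as its neighbours, and N2 and N3 each bear two ring neighbours alone.

Each reaction energy is taken between the separate, relaxed molecules of the two sides; electronic energies in the gas phase are used throughout; both levels are run on one set of geometries, from B3LYP-D3(BJ)/def2-SVP. At B3LYP-D3(BJ)/def2-SVP this step's reaction energy is -61.3 kcal/mol; at B3LYP-D3(BJ)/def2-TZVP it is -58.0 kcal/mol: a shift of +3.3 kcal/mol. Among the 61 steps counted for this class, the shift has its median at +3.3 kcal/mol; +2.6 kcal/mol to +4.0 kcal/mol holds eight of ten; this step is among those counted and lies inside that span. Given a further step of the class, the estimate of the reaction energy at B3LYP-D3(BJ)/def2-TZVP is the value at B3LYP-D3(BJ)/def2-SVP plus 3.3 kcal/mol; the margin is 0.7 kcal/mol (how far the span above reaches from its median); such a margin covers the move from one level to the other and says nothing of the error left at the second. Worked on this step, -61.3 kcal/mol plus 3.3 kcal/mol makes -58.0 kcal/mol: the value at B3LYP-D3(BJ)/def2-TZVP, to the tenth. With the geometries unchanged, a better level, ωB97M-V/def2-TZVP, gives this step a reaction energy of -69.1 kcal/mol.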